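The forecaster had the drawn structures, the bonds that change, and the method to be used, and nothing else: no length, no bond order, no energy. What the drawings show is plain enough. One reactant is the small imine `[CH2:5]=N`, with the labelled carbon C5 carrying the hydrogen H5. The other is `[H]/N=C\[N:7]=[C:3]=N`, in which C3 sits between two nitrogens with a double bond to each, one of them being N7. The product is a single molecule, `[H]/N=C\[NH:7][C:3](/[CH:5]=N/[H])=N/[H]`. Setting the two sides next to each other, C3-C5 forms, N7-H5 forms and C5-H5 breaks, while N7-C3 drops to a single bond. The carbon-nitrogen double bond at C5 is drawn on both sides. The reacting atoms C5, H5, N7 and C3 make a ring of four atoms at the transition state.

From this the forecaster reasoned toward a barrier. It thought that a ring this tight would be costly, because the hydrogen should have to bridge two atoms that are themselves drawing together. The forecaster argued that the bond from C5 to its hydrogen would not be polarised toward giving that hydrogen up. It reasoned that the central carbon of the second reactant should be open to attack by carbon, and that N7 should be a fair place for a hydrogen to land. In the forecaster's view neither point would remove the price of the small ring, so a high barrier was expected.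

On the geometry, the forecaster expected the new carbon-carbon contact to be long at the saddle point, since it thought bond making to such a carbon would be slow to develop next to the hydrogen motion. The bond from C5 to H5 was expected to be clearly stretched. The forecaster judged that making and breaking would both be substantially advanced with neither complete, so it guessed a central transition state.

The RGD1 data set gives the saddle point and the energies: electronic energies at B3LYP-D3/TZVP in the gas phase, each side as the set optimised it, each molecule on its own. Ours, on the set's geometries, are the bond orders (Wiberg, IAO basis) and the IAO charges, at B3LYP-D3(BJ)/def2-SVP. The set assigned the saddle point to this reaction with a trained classifier, and it reports no path followed from it at a DFT level.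

The place to look now is the four-atom ring itself. The optimised saddle point has C3-C5 measuring 1.89 Å at the transition state. The forecast of 2.05 Å for C3-C5 was 0.16 Å too long. The hydrogen sits between its old and new partners, with C5-H5 measuring 1.34 Å and N7-H5 measuring 1.38 Å. On the breaking bond, the forecast of 1.40 Å for C5-H5 was 0.06 Å too long, which counts as a hit.

Bond orders say how much bonding goes with these distances. The calculation finds C3-C5 with a bond order of 0.46, and for the hydrogen C5-H5 with a bond order of 0.40 and N7-H5 with a bond order of 0.34. The fourth side of the ring shows N7-C3 with a bond order of 1.41. The same bond orders can be put as shares of change: C3-C5 has made 47% of its change in bond order, N7-H5 has made 39% of its change in bond order, and C5-H5 has made 58% of its change in bond order. Over the set, the three forming and breaking bonds have made 48% of their change in bond order on average. As to the look of the saddle point, the blind forecast that the transition state would be central holds: the transition state is central.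

Now the energies. The addition comes out with a -24.3 kcal/mol reaction energy. For the way back the data set has a 91.0 kcal/mol reverse barrier above the product. In the forward direction the four-atom ring costs a 66.7 kcal/mol barrier above the separate reactants. Here the blind forecast of 45.0 kcal/mol for the barrier was 21.7 kcal/mol too low.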